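How far can I get with this step from its drawing alone, and what does the count of molecules on each side tell me?

Take the drawing as it stands: `CC(=O)[N-:2]/[N+:1](C)=[N:7]/C.c1coc([C:8]#[CH:5])c1>>CC(=O)[N:2]1[N:1](C)[N:7](C)[C:8](c2ccco2)=[CH:5]1`. The step drawn here, read from left to right, is a 1,3-dipolar cycloaddition of an azimine to an alkyne.

Start at the reacting atoms. On the left stand two molecules. The first, `C/[N:7]=[N+:1](\C)[N-:2]C(C)=O`, holds an open chain of three nitrogens: N2, N1 and N7. N2, at one end of the chain, carries the acetyl group and a formal negative charge. N1, in the middle, carries a methyl group and a formal positive charge, and it is double-bonded to N7, the other end, which carries a methyl group of its own. The second molecule, `[CH:5]#[C:8]c1ccco1`, is a terminal alkyne in which C8 and C5 share a triple bond. A furan ring sits on C8, attached through the ring carbon next to the ring oxygen, and C5 is the terminal carbon, with one hydrogen on it.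

On the right stands one molecule, `CC(=O)[N:2]1[CH:5]=[C:8](c2ccco2)[N:7](C)[N:1]1C`, with a five-membered ring of three nitrogens and two carbons and with no formal charge. Two bonds form: N7-C8 joins the nitrogen with the methyl group to the carbon with the furan ring, and N2-C5 joins the nitrogen with the acetyl group to the terminal carbon. No bond breaks outright. N7-N1 drops to a single bond, and C8-C5, a triple bond on the left, is a double bond in the ring.

Energies, geometries and harmonic frequencies alike come from B3LYP-D3(BJ)/def2-SVP, gas phase; in this class two molecules become one; the two reaction energies told here are taken between the separate, relaxed molecules of the two sides, as the product side's energy less the reactant side's. In electronic energy the reaction energy is -69.7 kcal/mol, with zero-point energy -65.5 kcal/mol: this step's correction comes to +4.2 kcal/mol. The correction is a change in zero-point energy, the energy that every vibration keeps even at absolute zero: two molecules end as one, so free motion has turned into further vibrations, and the product side holds more zero-point energy. For the 22,029 computed steps of whatever class in which two molecules become one, the largest with 28 non-hydrogen atoms, the correction has a median of +4.5 kcal/mol, and four in five lie between +3.4 kcal/mol and +5.6 kcal/mol; so a step of no known class is estimated by its electronic reaction energy plus 4.5 kcal/mol, with 1.1 kcal/mol as the margin. That count is mostly of cycloadditions, though, and a whole class of any kind can lie outside its margin. Set apart as this class, 413 counted steps show a median correction of +4.1 kcal/mol, with +3.6 kcal/mol to +4.5 kcal/mol for four in five; the step told here stands inside that range. To estimate the reaction energy with zero-point energy of a further step of this class, add 4.1 kcal/mol to its electronic reaction energy and allow 0.5 kcal/mol, as far as that range reaches from the median; it is the correction's spread that the margin measures: how accurate the reaction energy is at this level is another matter. Here the rule by the count of molecules yields -65.2 kcal/mol and the calculation -65.5 kcal/mol: a gap of 0.3 kcal/mol, inside that rule's margin of 1.1 kcal/mol. By the class's rule the estimate is -69.7 kcal/mol plus 4.1 kcal/mol, or -65.6 kcal/mol: a gap of 0.1 kcal/mol to the computed -65.5 kcal/mol, inside that rule's margin of 0.5 kcal/mol; of the two the class's rule lands nearer.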